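Both paths begin from the same pair of molecules, the dipole `C[C:6]#[N+:8][S-:9]` and the ketone `C[C:4](c1ncco1)=[O:2]`. Before any energy is asked for, what can the drawings alone tell us? The dipole offers two reacting ends, C6 and S9, with N8 between them. The ketone offers two more, C4 and O2, joined by a double bond, and C4 also carries a methyl group and the oxazole ring. Each end of the dipole has to find one end of the ketone, and these four atoms can pair up in two ways. Each pairing makes two new bonds, and in each C4-O2 drops to a single bond. C6-N8, triple in the drawn dipole, stands double in each drawn product. Both products hold a five-membered ring.

Now the fork itself. One pairing joins C6 to C4 and S9 to O2, and leads to `C[C:6]1=[N:8][S:9][O:2][C@:4]1(C)c1ncco1`. The carbon to dipole carbon path: this way round is one of two ways in which these two partners could add; calculation alone does not settle which way such partners take in an experiment. The other pairing, the carbon to dipole sulfur path, joins C6 to O2 and S9 to C4, and leads to `C[C:6]1=[N:8][S:9][C@@:4](C)(c2ncco2)[O:2]1`. The one ring runs C6, N8, S9, O2, C4 and back to C6; the other runs C6, N8, S9, C4, O2 and back to C6.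

The drawings stop there, and several things remain open. How long are the new bonds at each transition state? What height does each path come to above the starting pair? Which of the two has the lower barrier, and by how much? Nothing can be taken for granted until each of these has its number.

Bond orders are Wiberg bond orders in the IAO basis, at B3LYP-D3(BJ)/def2-SVP. Begin with the pairing that joins the two carbons. On the carbon to dipole carbon path, the optimised structure has 1.98 Å for C6-C4 and 2.34 Å for S9-O2 at the transition state of the carbon to dipole carbon path. A bare length leaves a question open: what share of its change has each bond made at that point? C6-C4 stands at 48% of its change in bond order, and S9-O2 stands at 39% of its change in bond order.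

The same two questions now go to the other pairing, whose new bonds join different atoms. On the carbon to dipole sulfur path, the saddle point shows 1.91 Å for C6-O2 and 2.62 Å for S9-C4 at the transition state of the carbon to dipole sulfur path. And the shares of change? C6-O2 stands at 33% of its change in bond order, and S9-C4 stands at 35% of its change in bond order.

Energy comes next, and every height needs its convention stated. The setting, unless another is named: electronic energy, ωB97M-V/def2-TZVP//B3LYP-D3(BJ)/def2-SVP, the gas phase; a barrier is measured from the separated molecules. What, then, does each path come to? From the carbon to dipole carbon path to the carbon to dipole sulfur path the barrier in electronic energy above the separated molecules at ωB97M-V/def2-TZVP//B3LYP-D3(BJ)/def2-SVP in the gas phase goes down by 13.8 kcal/mol, from 18.0 kcal/mol to 4.2 kcal/mol. On these barriers, the carbon to dipole sulfur path is favoured over the carbon to dipole carbon path, of the paths computed.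

A sceptic still wants to see the rest of each path. Where does each transition state stand between its two ends? The transition state of the carbon to dipole carbon path is central, and the transition state of the carbon to dipole sulfur path is early. What about the two products, each measured against the starting pair? The reaction energy in electronic energy between the separate, relaxed molecules of the two sides at ωB97M-V/def2-TZVP//B3LYP-D3(BJ)/def2-SVP in the gas phase on the carbon to dipole carbon path, -21.9 kcal/mol, is higher than that on the carbon to dipole sulfur path, -37.5 kcal/mol. One check remains: what do the barriers look like at the level used for the geometries? The barrier in electronic energy above the separated molecules at B3LYP-D3(BJ)/def2-SVP in the gas phase on the carbon to dipole sulfur path, 0.8 kcal/mol, is lower than that on the carbon to dipole carbon path, 14.7 kcal/mol.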